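Start with what is drawn. The reactant `COC(=O)N[C:4](/[CH:3]=[CH:8]\[CH:6]=[CH2:1])=[CH2:5]` is an open chain of six carbons carrying three double bonds. C4 bears the carbamate nitrogen and the terminal methylene C5. C3 and C8 share the middle double bond, drawn cis. C6 and the terminal methylene C1 make up the vinyl group at the other end. The methyl ester part of the carbamate sits beyond the nitrogen, away from the reacting carbons. The product `COC(=O)N[C:4]1=[CH:3][CH:8]=[CH:6][CH2:1][CH2:5]1` is a six-membered ring.

Comparing the two drawings gives the changes. C1-C5 forms. C6-C8 rises to a double bond, and so does C3-C4. C1-C6 drops to a single bond, as do C8-C3 and C4-C5.

A forecaster who saw only the structures reasoned that the cis middle double bond would let the two chain ends meet with no isomerisation. The forecaster thought the carbamate nitrogen would matter little to the bond-forming event, because it stands on an inner carbon and not on a terminus. It reasoned that the ester would be buffered by the nitrogen. The barrier was therefore expected to lie close to that of the unsubstituted cis triene. The forecaster pictured a geometry at the top that would be neither reactant-like nor product-like, so the transition state should be central. It also expected the new bond and the shifting double bonds to go as a single event, so the path should run in one stage.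

Now to the calculation, with two conventions settled beforehand. On energies, barriers are counted from the minimum at the reactant end of the path; unless something else is named they are given in electronic energy, in the gas phase, at B3LYP-D3(BJ)/def2-SVP. On the bonds, by bond order is meant the Wiberg bond order in the IAO basis.

The thing to watch along the path is the gap between the two methylene ends. Near the start, at 2% of the stretch of the path in which the bonds change the electronic energy at B3LYP-D3(BJ)/def2-SVP in the gas phase is 8.5 kcal/mol above the minimum at the reactant end of the path, with C1-C5 at 2.80 Å (bond order 0.07).

Where is the top of the hill? In the calculation, the transition state comes at 46% of the stretch of the path in which the bonds change. The climb to it comes out as a barrier in electronic energy above the minimum at the reactant end of the path at B3LYP-D3(BJ)/def2-SVP in the gas phase that comes to 18.5 kcal/mol. Re-evaluating the energy on the same geometries gives a barrier in electronic energy above the minimum at the reactant end of the path at ωB97M-V/def2-TZVP//B3LYP-D3(BJ)/def2-SVP in the gas phase that comes to 21.7 kcal/mol.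

How far along is the new bond? Measured on the same scale, C1-C5 is half changed at 53% of the stretch of the path in which the bonds change.

Past the top, look again at the same two carbons. On the product side, at 78% of the stretch of the path in which the bonds change the electronic energy at B3LYP-D3(BJ)/def2-SVP in the gas phase is 5.2 kcal/mol above the minimum at the reactant end of the path, with C1-C5 at 1.91 Å (bond order 0.84).

That leaves the forecast to be settled. On the height of the hill, the blind forecast of 28.0 kcal/mol for the barrier in electronic energy above the minimum at the reactant end of the path at B3LYP-D3(BJ)/def2-SVP in the gas phase lies 9.5 kcal/mol over the calculated value. The blind forecast that the transition state would be central does not hold: judged by how far the bond changes have come, the transition state is early. As for the form of the path, the forecast that the path would run in one stage holds: the path has a single stage.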